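`Clc1cccc(CC[S@@H+:8][SiH2-:3])c1`

Student: How high is the barrier for moving H8 from S8 to Si3, and how far does that number differ from level to level?

Tutor: Start with the bonds. Si3-H8 forms and S8-H8 breaks. The same atom, H8, stands in both bonds, so one hydrogen passes from S8 to Si3. Written out, the reaction is `Clc1cccc(CC[S@@H+:8][SiH2-:3])c1>>Clc1cccc(CC[S:8][SiH3:3])c1`. Read the left side slowly. S8 carries a formal plus charge and Si3 a formal minus charge; S8 is bonded to H8, to Si3 and to a two-carbon chain that ends at the chlorinated benzene ring. On the right side both formal charges are gone, S8 is bonded to Si3 and the chain, and Si3 carries three hydrogens.

The step drawn here, read from left to right, is a shift of a hydrogen from sulfur to silicon in the Lewis adduct of a silylene with a single thiol molecule, the second half of the insertion into the S-H bond, computed in the gas phase.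

The saddle point and the minima on both sides were optimised at B3LYP-D3(BJ)/def2-SVP in gas phase, and each further level below is a single point on those structures. Three questions are open. How high does the saddle point stand above the reactant? Where does the product lie relative to the reactant? And what does each further level give for these two quantities?

Unless something else is named, an energy here is an electronic energy at B3LYP-D3(BJ)/def2-SVP in the gas phase and a barrier is counted from the reactant at its lowest located minimum. Take the level of the optimisation to begin with. For the climb to the saddle point, the calculation arrives at a barrier that comes to 15.6 kcal/mol above the reactant at its lowest located minimum, in electronic energy at B3LYP-D3(BJ)/def2-SVP in the gas phase. The whole step comes out with a -44.3 kcal/mol reaction energy between the reactant and the product, each at its lowest located minimum, in electronic energy at B3LYP-D3(BJ)/def2-SVP in the gas phase.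

Now keep the functional and change the basis set. The saddle point then stands at a barrier that comes to 17.0 kcal/mol above the reactant at its lowest located minimum, in electronic energy at B3LYP-D3(BJ)/def2-TZVP//B3LYP-D3(BJ)/def2-SVP in the gas phase. For reactant and product, the same single points yield a -44.5 kcal/mol reaction energy between the reactant and the product, each at its lowest located minimum, in electronic energy at B3LYP-D3(BJ)/def2-TZVP//B3LYP-D3(BJ)/def2-SVP in the gas phase. Set against B3LYP-D3(BJ)/def2-SVP, B3LYP-D3(BJ)/def2-TZVP//B3LYP-D3(BJ)/def2-SVP raises the barrier, counted from the reactant at its lowest located minimum, by 1.4 kcal/mol; both barriers are in electronic energy in the gas phase.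

Last, return to the first basis set and change the functional. The saddle point now stands at a barrier that comes to 17.5 kcal/mol above the reactant at its lowest located minimum, in electronic energy at ωB97X-D/def2-SVP//B3LYP-D3(BJ)/def2-SVP in the gas phase. The two minima on either side are separated by a -47.1 kcal/mol reaction energy between the reactant and the product, each at its lowest located minimum, in electronic energy at ωB97X-D/def2-SVP//B3LYP-D3(BJ)/def2-SVP in the gas phase. Set against B3LYP-D3(BJ)/def2-SVP, ωB97X-D/def2-SVP//B3LYP-D3(BJ)/def2-SVP raises the barrier, counted from the reactant at its lowest located minimum, by 1.9 kcal/mol; both barriers are in electronic energy in the gas phase.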